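In `Fc1cc(F)cc([S@@:1]([S:6][CH3:3])=[O:8])c1>>[CH2:3]=[S:6].Fc1cc(F)cc([S:1][OH:8])c1`, the bond to be made is H3-O8, and the bonds to be broken are H3-C3 and S6-S1. The step drawn here, read from left to right, is a syn elimination of a thiosulfinate over five centres, giving a thiocarbonyl compound and a sulfenic acid. The reactant `[CH3:3][S:6][S@@:1](=[O:8])c1cc(F)cc(F)c1` holds a chain of two sulfur atoms. S1 carries the doubly bonded oxygen O8, the link to S6 and an aromatic ring of six carbons; two fluorine atoms stand on that ring, each meta to S1. S1 is drawn as a stereocentre with a defined configuration. S6 has two neighbours, S1 and the methyl carbon C3, and H3 is one of the three hydrogens on C3. Read along the bonds, the five centres run H3, C3, S6, S1, O8. Two molecules result. In the thiocarbonyl compound `[CH2:3]=[S:6]`, C3-S6 rises to a double bond and C3 bears two hydrogens. In the sulfenic acid `[OH:8][S:1]c1cc(F)cc(F)c1`, O8 is singly bonded to S1 and bears the former H3, and S1 has the aromatic ring as its other neighbour. Barriers from the reactant at its lowest located minimum, in electronic energy, in the gas phase, on geometries optimised at B3LYP-D3(BJ)/def2-SVP. +11.8 kcal/mol: by so much this step's barrier moves from B3LYP-D3(BJ)/def2-SVP, 18.0 kcal/mol, to ωB97M-V/def2-TZVP, 29.8 kcal/mol. The moves of 96 steps computed alike in its class have the median +10.6 kcal/mol; between +9.5 kcal/mol and +11.8 kcal/mol fall eight of ten moves: this step lies at the upper edge of that span. The ωB97M-V/def2-TZVP barrier of a next step computed alike is estimated from its B3LYP-D3(BJ)/def2-SVP barrier by adding the class's median, and 1.2 kcal/mol is the allowance: no fewer than eight of ten counted steps lay within the allowance. With no median added, this step's two barriers, 18.0 kcal/mol and 29.8 kcal/mol, are 11.8 kcal/mol apart; the class's median added gives a sum of 28.6 kcal/mol, 1.2 kcal/mol away: within the allowance. This step is one of the 96 steps counted.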